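I write the step down before anything else: `c1(CCC([C@@H](Nc2c(Cl)cc(C)cc2)c2[c:6]([CH:8]=[CH2:5])cccc2)=O)ccncc1.F[C:7](F)F>>c1ccc[c:6]([CH:8][CH2:5][C:7](F)(F)F)c1[C@@H](C(CCc1ccncc1)=O)Nc1ccc(cc1Cl)C`.

The forecaster thought of the trifluoromethyl radical as strongly electrophilic. It reasoned that the radical would add to the terminal carbon C5. It expected the new C5-C7 bond to cost only the pi part of C5-C8. The spin should then move onto C8, where it would be benzylic and spread into the ring through C6. The forecaster concluded that the step should be strongly exothermic. It also expected polar charge transfer from the alkene to the radical to help the transition state. Such a step should have an early transition state with almost no intrinsic barrier.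

The count of the barrier was the next concern. The forecaster reasoned that a substrate with an aniline ring, a pyridine ring and polar groups could bind the radical weakly. It argued that some of that binding would be lost at the alkene terminus. It judged that the barrier would be this lost binding plus the slight intrinsic term. The forecaster inferred that C5-C7 would stay long at the transition state, since that state should be early.

I commit to nothing of my own here. I read the drawing instead. C5 carries two hydrogens. C8 carries one hydrogen and sits on the ring carbon C6. In the product, C7 with its three fluorines is bonded to C5.

What happens here is an attack of a carbon radical on the methylene end of a vinyl arene.

Now for the energies: the measure is gas-phase electronic energy, from the complex of both partners.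

Energies and coordinates were produced by OrbMol v2, which is a neural network potential.

What does the whole step give? The computation gives a -41.6 kcal/mol reaction energy, between the path's two minima.

And how high is the climb? I find a barrier of 5.2 kcal/mol. One conformer and arrangement of the partners was followed, and a lower one is not ruled out.

The blind forecast of 3.0 kcal/mol for the barrier ended up 2.2 kcal/mol too low.

Now the geometry, one bond at a time. In the drawing, C5-C8 falls to a single bond. The optimised structures have a C5-C8 length of 1.33 Å at the start of the path, C5-C8 at 1.34 Å in the transition structure and C5-C8 at 1.49 Å at the product end.

C8-C6 is drawn single on both sides, so I let its lengths speak. They are C8-C6 at 1.48 Å at the path's reactant end, C8-C6 at 1.47 Å at the transition state and C8-C6 at 1.41 Å at the path's product end.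

That leaves the new bond. I set C5-C7 at 1.51 Å at the path's end beside C5-C7 at 2.49 Å at the transition state.

The forecast of 2.40 Å for C5-C7 was 0.09 Å too short. The potential imitates ωB97M-V in def2-TZVPD.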